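Begin with the groups on the reacting atoms in `C/[N+:4]([O-:1])=[CH:7]/c1ccccc1F` and `FC(F)(F)C[C:5]#[CH:2]`. N4 carries a methyl group and a formal positive charge, and O1, bonded to it, carries the formal negative charge. C7, doubly bonded to N4, bears one hydrogen and a phenyl ring with a fluorine on the ring carbon next to the point of attachment. In the alkyne, C2 is the terminal carbon and bears its hydrogen, while C5 bears a methylene group that leads on to a trifluoromethyl group.

Which bonds have to change? The step as drawn is `C/[N+:4]([O-:1])=[CH:7]/c1ccccc1F.FC(F)(F)C[C:5]#[CH:2]>>C[N:4]1[O:1][CH:2]=[C:5](CC(F)(F)F)[C@H:7]1c1ccccc1F`. As drawn, from left to right, this step is a 1,3-dipolar cycloaddition of a nitrone to an alkyne. Two bonds form, C7-C5 and O1-C2. C7-N4 drops to a single bond, and C5-C2 is drawn triple on the left and double on the right. The product holds a ring of five atoms: N4, O1, C2, C5 and C7.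

Where were the structures found? The saddle point, at which the reacting atoms form a ring of five atoms, and the minima on both sides were optimised at B3LYP-D3(BJ)/def2-SVP. Every other level here is a single point on those geometries. What barrier and reaction energy belong to each level, and how large is each shift?

The level is B3LYP-D3(BJ)/def2-SVP in the gas phase, the energies are given in electronic energy and a barrier is counted from the separated molecules, unless something else is named. On the geometry's own level, the calculation gives an 8.7 kcal/mol barrier at B3LYP-D3(BJ)/def2-SVP in the gas phase, in electronic energy, above the separated molecules. Beside that barrier stands a reaction energy of -46.8 kcal/mol at B3LYP-D3(BJ)/def2-SVP in the gas phase, in electronic energy, between the separate, relaxed molecules of the two sides.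

What does B3LYP/6-31G(d) give on these structures? The saddle point now lies at a 17.8 kcal/mol barrier at B3LYP/6-31G(d)//B3LYP-D3(BJ)/def2-SVP in the gas phase, in electronic energy, above the separated molecules. For the two sides, the single points yield a reaction energy of -40.0 kcal/mol at B3LYP/6-31G(d)//B3LYP-D3(BJ)/def2-SVP in the gas phase, in electronic energy, between the separate, relaxed molecules of the two sides. With B3LYP-D3(BJ)/def2-SVP as the reference, B3LYP/6-31G(d)//B3LYP-D3(BJ)/def2-SVP gives a barrier, counted from the separated molecules, that is 9.1 kcal/mol higher, in electronic energy in the gas phase.

What then of B3LYP-D3(BJ)/6-31G(d), with the same basis set? Here the saddle point stands at an 8.0 kcal/mol barrier at B3LYP-D3(BJ)/6-31G(d)//B3LYP-D3(BJ)/def2-SVP in the gas phase, in electronic energy, above the separated molecules. The two sides are separated by a reaction energy of -48.7 kcal/mol at B3LYP-D3(BJ)/6-31G(d)//B3LYP-D3(BJ)/def2-SVP in the gas phase, in electronic energy, between the separate, relaxed molecules of the two sides. With B3LYP-D3(BJ)/def2-SVP as the reference, B3LYP-D3(BJ)/6-31G(d)//B3LYP-D3(BJ)/def2-SVP moves the barrier, counted from the separated molecules, by no more than 0.7 kcal/mol, in electronic energy in the gas phase: the two values count as about the same.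

The next question changes the basis set: what does B3LYP-D3(BJ)/def2-TZVP give? For the saddle point the answer is a 15.3 kcal/mol barrier at B3LYP-D3(BJ)/def2-TZVP//B3LYP-D3(BJ)/def2-SVP in the gas phase, in electronic energy, above the separated molecules. The two sides stand apart by a reaction energy of -38.7 kcal/mol at B3LYP-D3(BJ)/def2-TZVP//B3LYP-D3(BJ)/def2-SVP in the gas phase, in electronic energy, between the separate, relaxed molecules of the two sides. With B3LYP-D3(BJ)/def2-SVP as the reference, B3LYP-D3(BJ)/def2-TZVP//B3LYP-D3(BJ)/def2-SVP gives a barrier, counted from the separated molecules, that is 6.6 kcal/mol higher, in electronic energy in the gas phase.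

One more functional remains, on that same basis set: what does PBE0-D3(BJ)/def2-TZVP give? The single point at the saddle point returns a 13.5 kcal/mol barrier at PBE0-D3(BJ)/def2-TZVP//B3LYP-D3(BJ)/def2-SVP in the gas phase, in electronic energy, above the separated molecules. For the two sides it returns a reaction energy of -47.7 kcal/mol at PBE0-D3(BJ)/def2-TZVP//B3LYP-D3(BJ)/def2-SVP in the gas phase, in electronic energy, between the separate, relaxed molecules of the two sides. With B3LYP-D3(BJ)/def2-SVP as the reference, PBE0-D3(BJ)/def2-TZVP//B3LYP-D3(BJ)/def2-SVP gives a barrier, counted from the separated molecules, that is 4.8 kcal/mol higher, in electronic energy in the gas phase.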